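`CC(=O)[C:6]#[N+:8][S-:9].CC[C:5](C1CC1)=[O:4]`

Let us take our time over the drawing. On the left of the board we have a chain of three atoms, C6, N8 and S9. C6 carries an acetyl group, so a ketone carbonyl sits right next to the reacting carbon. C6 and N8 are joined by a triple bond, N8 bears the formal plus charge, and S9, at the end of the chain, bears the formal minus charge. On the right we have a ketone: C5 is the carbonyl carbon, doubly bonded to O4, and it carries an ethyl group and a cyclopropyl ring. Both of those groups stay untouched in the drawing.

Let us write the whole thing out: `CC(=O)[C:6]#[N+:8][S-:9].CC[C:5](C1CC1)=[O:4]>>CC[C@@:5]1(C2CC2)[S:9][N:8]=[C:6](C(C)=O)[O:4]1`.

As drawn, from left to right, this step is a 1,3-dipolar cycloaddition of a nitrile sulfide to a carbonyl group.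

Reading across the arrow, two bonds form, C6-O4 and S9-C5. O4-C5 drops to a single bond, and C6-N8, triple on the left, is drawn double on the right. C5 now holds four different groups: the ethyl group, the cyclopropyl ring, O4 and S9. The product as drawn holds a new five-membered ring.

Before we walk the path, one convention goes up in the corner of the board: energies are given in electronic energy at B3LYP-D3(BJ)/def2-SVP in the gas phase, unless something else is named, and a barrier is counted from the complex of the two partners. A second goes beside it: bond orders are Wiberg bond orders in the IAO basis.

With that in place, we set out from the reactant end and keep our eyes on two pairs of atoms, C6 with O4 and S9 with C5. 26% into the stretch of the path in which the bonds change, the electronic energy at B3LYP-D3(BJ)/def2-SVP in the gas phase stands at 10.2 kcal/mol above the complex of the two partners; C6-O4 is 2.14 Å long (bond order 0.14), S9-C5 is 2.81 Å long (0.15).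

Where does the transition state lie? The transition state lies at 45% of the stretch of the path in which the bonds change.

How long are C6-O4 and S9-C5 there? 45% into the stretch of the path in which the bonds change, the electronic energy at B3LYP-D3(BJ)/def2-SVP in the gas phase stands at 13.0 kcal/mol above the complex of the two partners; C6-O4 is 1.89 Å long (bond order 0.36), S9-C5 is 2.64 Å long (0.31).

How high is that saddle point? The calculation has a 13.0 kcal/mol barrier in electronic energy above the complex of the two partners at B3LYP-D3(BJ)/def2-SVP in the gas phase, and beside it stands a 14.7 kcal/mol barrier in electronic energy above the complex of the two partners at ωB97M-V/def2-TZVP//B3LYP-D3(BJ)/def2-SVP in the gas phase.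

What share of their change in bond order have the two forming bonds made at the transition state? The two forming bonds have made 34% of their change in bond order at the transition state, on average: by that measure (under 40% early, over 60% late) it is early; where it lies on the way, in per cent of the stretch, is another measure.

We turn now to the same pairs on the other side of the saddle point, C6 with O4 and S9 with C5. 99% into the stretch of the path in which the bonds change, the electronic energy at B3LYP-D3(BJ)/def2-SVP in the gas phase stands at 12.9 kcal/mol below the complex of the two partners; C6-O4 is 1.38 Å long (bond order 1.00), S9-C5 is 2.08 Å long (0.82).

The point at 99% of that stretch is not the path's end: its energy stands 5.3 kcal/mol above the minimum at the product end of the path. The calculation gives a reaction energy in electronic energy between the minima at the two ends of the path at B3LYP-D3(BJ)/def2-SVP in the gas phase that comes to -18.2 kcal/mol. With the geometries unchanged, a better level, ωB97M-V/def2-TZVP, gives this step a reaction energy of -27.6 kcal/mol.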